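Question: for `COC(=O)[C:1]#[N+:4][S-:3].CS[CH:7]=[CH2:2]>>COC(=O)[C:1]1=[N:4][S:3][CH2:2][C@@H:7]1SC`, how far along its path does the saddle point lie, and where does that place this step among the other steps of its class?

Two bonds have to be made, C1-C7 and S3-C2, and no bond has to break outright. C1-N4 drops to a double bond, and C7-C2 drops to a single bond. As drawn, from left to right, this step is a 1,3-dipolar cycloaddition of a nitrile sulfide to an alkene.

The nitrile sulfide `COC(=O)[C:1]#[N+:4][S-:3]` supplies a chain of three atoms, C1, N4 and S3. C1 is triple-bonded to N4, N4 carries the formal positive charge, and S3, at the end of the chain, carries the formal negative charge. C1 holds the one substituent of this molecule, a methyl ester group, joined through its carbonyl carbon. The alkene `[CH2:2]=[CH:7]SC` has its double bond between C7 and C2. C7 carries a methylsulfanyl group, attached through sulfur, and one hydrogen; C2 is a methylene end with two hydrogens. The new bonds join the ends of the chain to the two alkene carbons: C1 goes to the substituted carbon C7, and S3 goes to the methylene end C2.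

The product `COC(=O)[C:1]1=[N:4][S:3][CH2:2][C@@H:7]1SC` is a neutral ring of five atoms, with C1, N4, S3, C2 and C7 in that order around it. In this ring C1 is double-bonded to N4 and bears the ester group, N4 is bonded to S3, and S3 is bonded to C2, now a ring methylene. C7 is bonded to both C2 and C1 and holds the methylsulfanyl group and its hydrogen. The ester group and the methylsulfanyl group therefore stand on neighbouring ring carbons, C1 and C7. The ring holds one sulfur, S3, and the second sulfur stands outside it on C7. C7 is a stereocentre in the product, drawn with one configuration. Of the two new bonds, C1-C7 joins the two carbons that bear substituents, and S3-C2 joins two atoms that bear none apart from the hydrogens on C2.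

Counted from the complex of the two partners, the energies are electronic, at B3LYP-D3(BJ)/def2-SVP in the gas phase; how far a bond has come is measured by the share made of its change in Wiberg bond order from end to end of the path. 11.8 kcal/mol up to the saddle point, -39.9 kcal/mol from end to end of the path. At the saddle point C1-C7 measures 2.20 Å (bond order 0.29) and S3-C2 measures 2.81 Å (bond order 0.24). On the mean the two forming bonds have come 27% of their way at the saddle point; the 410 steps of its class computed alike show a median of 27%, eight of ten between 22% and 32%: this step lies inside that span. Up to a reaction energy of -33.6 kcal/mol, their median, these steps make up the more downhill half, with saddle points at a median of 26%; the other half at 29%: in this class the bonds have come less far at the saddle points of the more downhill steps; this step is of the more downhill half. Three classes, computed alike and ordered by their median reaction energies, each with that median and, behind it, the median of how far the bonds have come at its saddle points: this step's class, 410 steps: -33.6 kcal/mol, 27%; a [2+2] cycloaddition of two ketenes to a 4-alkylidene beta-lactone (the diketene type), 251 steps: -30.8 kcal/mol, 33%; a Cope rearrangement, 509 steps: -2.0 kcal/mol, 49%. In this step's class the bonds have come within 5 points of the class's median in eight of ten or more of the steps: so much to allow for on a next step of the class; less far the more downhill that next step is. For steps of this kind the more reliable ωB97M-V/def2-TZVP puts the reaction energy about 10 kcal/mol lower than B3LYP-D3(BJ)/def2-SVP does, which would make it about -50 kcal/mol for this step. At ωB97M-V/def2-TZVP the median reaction energy for this step's class would be about -44 kcal/mol in place of -33.6 kcal/mol.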